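I start with what sits on the reacting atoms in the drawing: `CC(C)[N:8]=[N+:2]=[N-:1].FC(F)C[C:4]#[CH:9]>>CC(C)[n:8]1[n:2][n:1][cH:9][c:4]1CC(F)F`. On the azide, N8 carries an isopropyl group, joined through its central carbon, which bears two methyl groups and a hydrogen. N2 stands next to N8 and carries the formal plus charge, and the end atom N1 carries the formal minus charge. On the alkyne, C9 is the end carbon and bears one hydrogen. C4 is the inner carbon and carries a methylene with a difluoromethyl group on it. The two fluorines sit at the end of that side chain, with the methylene between them and C4.

As drawn, from left to right, this step is a 1,3-dipolar cycloaddition of an azide to an alkyne.

Two bonds form, N8-C4 and N1-C9. N2 sits between N8 and N1 and forms no new bond. The product holds a five-membered ring with three nitrogens in a row. In that drawing N8 and C4 are neighbours, so the isopropyl group and the fluorinated side chain stand on adjacent ring atoms, and C9 keeps its hydrogen. C4-C9, the triple bond of the alkyne, lies inside the ring in the product, and N2-N1 does as well.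

For the numbers, here the level is B3LYP-D3(BJ)/def2-SVP in the gas phase, energies are told in electronic energy and a barrier is measured from the complex of the two partners, save where something else is named. Also, by bond order is meant the Wiberg bond order in the IAO basis, by charge the IAO charge.

What are the distances N8-C4 and N1-C9 on the climb to the top? At 25% of the stretch of the path in which the bonds change, the electronic energy at B3LYP-D3(BJ)/def2-SVP in the gas phase is 19.3 kcal/mol above the complex of the two partners, with N8-C4 at 2.25 Å (bond order 0.21), N1-C9 at 2.21 Å (0.25).

Where does the transition state lie? 31% of the stretch of the path in which the bonds change lies before the transition state. As for N8-C4 and N1-C9, judged by how far the bond changes have come at the transition state, 22% on average (under 40% early, over 60% late), the transition state is early; the per cent of the stretch says where it lies on the way, which is another measure.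

How high is that transition state? The calculation gives a 19.7 kcal/mol barrier in electronic energy above the complex of the two partners at B3LYP-D3(BJ)/def2-SVP in the gas phase, and beside it stands a 23.9 kcal/mol barrier in electronic energy above the complex of the two partners at ωB97M-V/def2-TZVP//B3LYP-D3(BJ)/def2-SVP in the gas phase.

Along the path the bonds change in one stage.

Past the top, look again at N8-C4 and N1-C9: at 97% of the stretch of the path in which the bonds change, the electronic energy at B3LYP-D3(BJ)/def2-SVP in the gas phase is 53.6 kcal/mol below the complex of the two partners, with N8-C4 at 1.50 Å (bond order 1.15), N1-C9 at 1.39 Å (1.30).

The path goes on beyond the point at 97% of that stretch: the energy there is still 15.6 kcal/mol above the minimum at the product end of the path. The step as a whole has a reaction energy of -69.2 kcal/mol in electronic energy between the minima at the two ends of the path at B3LYP-D3(BJ)/def2-SVP in the gas phase.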